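`C[C@@H:2]1[CH2:5][C:1](CC#N)=[N:7]1>>C/[CH:2]=[N:7]\[C:1](CC#N)=[CH2:5]`

`C[C@H:2]1[CH2:5][C:1](c2ccc([N+](=O)[O-])cc2)=[N:7]1>>C/[CH:2]=[N:7]\[C:1](c1ccc([N+](=O)[O-])cc1)=[CH2:5]`

One class holds both reactions shown: taken from left to right as drawn, either one is a four-electron ring opening of a 1-azetine.

The group on C1 is the one change between the two reactions: the cyanomethyl member carries a cyanomethyl group there, and the 4-nitrophenyl member carries a 4-nitrophenyl group. On the left-hand side of each reaction stands a four-membered ring of three carbons and one nitrogen. Its atoms run C1, N7, C2, C5, with the double bond between C1 and N7 and a methyl group on C2. On the right-hand side of each reaction stands an open chain that runs C5, C1, N7, C2, with C5 as a terminal methylene. In both members, C5-C2 is lost, and the ring is gone with it. C5-C1 rises to a double bond, N7-C2 rises to a double bond, and C1-N7 drops to a single bond. The varied group stands on C1 on both sides, directly on an atom whose bonds change. In the cyanomethyl member, a methylene joins C1 to the cyano group, which stands one carbon away from C1. In the 4-nitrophenyl member, a carbon of the benzene ring is bonded to C1, and the nitro group occupies the para position, opposite that carbon.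

Right-hand side less left-hand side, taken between the reactant and the product, each at its lowest located minimum: that is either member's reaction energy; structures are not part of the comparison: reactants and products are those optimised at B3LYP-D3(BJ)/def2-SVP for both levels; neither the kind of energy nor the medium changes: each number is an electronic reaction energy in the gas phase; a difference of 1.0 kcal/mol or less is too close to call; above that, the lower reaction energy is the more negative or less positive one.

The cyanomethyl member's reaction energy at B3LYP-D3(BJ)/def2-SVP amounts to -5.9 kcal/mol, the 4-nitrophenyl member's to -3.3 kcal/mol; the two differ by 2.6 kcal/mol, with the cyanomethyl member the lower.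

At ωB97M-V/def2-TZVP, -1.9 kcal/mol is computed as the reaction energy of the cyanomethyl member, 0.9 kcal/mol as that of the 4-nitrophenyl member; the cyanomethyl member's reaction energy is the lower of the two, by 2.8 kcal/mol.

On paper, the 4-nitrophenyl member's reaction forwards and the cyanomethyl member's backwards add up to an exchange, whose energy is the 4-nitrophenyl member's reaction energy less the cyanomethyl member's.

On going from B3LYP-D3(BJ)/def2-SVP to ωB97M-V/def2-TZVP the reaction energy of the cyanomethyl member shifts by +4.0 kcal/mol, the one of the 4-nitrophenyl member by +4.2 kcal/mol; with its sign, the difference is +2.6 kcal/mol before and +2.8 kcal/mol after the change, 0.2 kcal/mol apart.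

For 399 counted pairs from 336 reactions of the class, the median shift of a reaction energy is 5.2 kcal/mol in size, the median change of a difference 0.8 kcal/mol; eight in ten differences change by 1.6 kcal/mol or less; for the 308 pairs that can be ranked at B3LYP-D3(BJ)/def2-SVP, the ranking at ωB97M-V/def2-TZVP is the same in 261, reversed in none and too close to call in 47; this pair is one of the pairs counted for the class.

Looking ahead to the next pair of this class, the difference at ωB97M-V/def2-TZVP can be put equal to the one at B3LYP-D3(BJ)/def2-SVP, a rule that is off by 1.6 kcal/mol or less eight times out of ten; in 261 of the 308 ranked pairs the lower member stays the same; one reaction energy alone shifts by 5.2 kcal/mol in the median, at least double the 0.8 kcal/mol of a difference; the accuracy of either level is not what these counts test.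

For this pair the rule is off by 0.2 kcal/mol, a miss within the 1.6 kcal/mol that covers eight pairs in ten; the ranking is the same both times: the cyanomethyl member lies lower at B3LYP-D3(BJ)/def2-SVP and at ωB97M-V/def2-TZVP.

How often such an estimate holds was counted on some computed cases of the class; for further cases it may hold less often.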